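What happens to the bonds in `C/[N:3]=[N+:4](\C)[N-:6]c1cccc(Cl)c1.Cl[C:2]#[CH:9]>>C[N:3]1[N:4](C)[N:6](c2cccc(Cl)c2)[C:2](Cl)=[CH:9]1`, and what barrier does the calculation give for this step?

As drawn, from left to right, this step is a 1,3-dipolar cycloaddition of an azimine to an alkyne.

Two bonds have to be made, N3-C9 and N6-C2. No atom leaves either molecule. In the same step, N3-N4 drops to a single bond, and C9-C2 goes from a triple bond to a double bond.

The azimine `C/[N:3]=[N+:4](\C)[N-:6]c1cccc(Cl)c1` is an open chain of three nitrogen atoms. N3, at one end of the chain, carries a methyl group and is double-bonded to N4. N4, the middle atom, carries the second methyl group and the formal positive charge, and a single bond joins it to N6. N6, at the other end, carries the formal negative charge and an aryl group, a phenyl ring with a chlorine atom meta to the nitrogen. The aryl group and its chlorine atom stand outside the bonds that change.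

The alkyne `[CH:9]#[C:2]Cl` is chloroacetylene. C2 carries the chlorine atom and C9 the hydrogen atom. The two ends of the chain meet different ends of the alkyne: N3, the end with the methyl group, bonds to C9, and N6, the end with the aryl group, bonds to C2. At the saddle point the reacting atoms form a ring of five atoms.

The product `C[N:3]1[CH:9]=[C:2](Cl)[N:6](c2cccc(Cl)c2)[N:4]1C` is a neutral five-membered ring, in which the nitrogen chain is closed through C2 and C9. Its one double bond lies between those two carbon atoms, and the formal charges of the chain are gone.

The geometries come from B3LYP-D3(BJ)/def2-SVP; the barriers, electronic energies in the gas phase, count from the separated molecules. Between B3LYP-D3(BJ)/def2-SVP and B3LYP-D3(BJ)/def2-TZVP this step's barrier moves by +4.2 kcal/mol: from 8.8 kcal/mol to 13.0 kcal/mol. For that change the class's median is +5.2 kcal/mol over 255 steps computed alike; eight of ten lie between +3.7 kcal/mol and +6.3 kcal/mol; this step lies inside that span. Add the class's median to a barrier at B3LYP-D3(BJ)/def2-SVP: in eight of ten or more of these steps the sum lay within 1.5 kcal/mol of the barrier at B3LYP-D3(BJ)/def2-TZVP; on a next step of the class allow for as much. Held against this step: the sum, 14.0 kcal/mol, lies 1.0 kcal/mol from the barrier at B3LYP-D3(BJ)/def2-TZVP, 13.0 kcal/mol: inside the allowance.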